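This case concerns one step, and its structures are the place to start: `[CH2:7]=[S+:8][O-:1].O=[N+]([O-])c1cccc([C:5]#[CH:2])c1>>O=[N+]([O-])c1cccc([C:5]2=[CH:2][O:1][S:8][CH2:7]2)c1`. On the left, C5 is the internal carbon of the alkyne and carries the aryl ring, whose nitro group stands meta to the alkyne. C2 is the terminal alkyne carbon and carries a hydrogen. In the other molecule a methylene end, C7, is double-bonded to S8, which bears a formal positive charge, and S8 carries O1, which bears a formal negative charge. As drawn, from left to right, this step is a 1,3-dipolar cycloaddition of a sulfine (a thiocarbonyl oxide) to an alkyne.

The drawing requires two new bonds: C7-C5 forms and O1-C2 forms. The methylene end thus joins the carbon that bears the aryl ring, and the oxygen joins the terminal carbon. C7-S8 drops to a single bond, and C5-C2, a triple bond on the left, stands as a double bond on the right. The product holds a five-membered ring, running C5, C2, O1, S8, C7, with the aryl ring on C5.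

At the saddle point the reacting atoms form a ring of five atoms. That saddle point and the minima on both sides were optimised at B3LYP-D3(BJ)/def2-SVP, and each further level below is a single point on those geometries. Two questions are open. How high is the barrier at each level, and what is the reaction energy? By how much does each barrier differ from the one at the geometry's own level?

For the energies, energies are given in electronic energy at B3LYP-D3(BJ)/def2-SVP in the gas phase, unless something else is named, and a barrier is counted from the separated molecules. The step faces a 13.0 kcal/mol barrier in electronic energy above the separated molecules at B3LYP-D3(BJ)/def2-SVP in the gas phase. For the path as a whole the calculation finds a reaction energy of -66.6 kcal/mol in electronic energy between the separate, relaxed molecules of the two sides at B3LYP-D3(BJ)/def2-SVP in the gas phase.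

What of another basis set? A single point with a second basis set gives a 12.9 kcal/mol barrier in electronic energy above the separated molecules at B3LYP-D3(BJ)/6-31G(d)//B3LYP-D3(BJ)/def2-SVP in the gas phase. Alongside it stands a reaction energy of -65.4 kcal/mol in electronic energy between the separate, relaxed molecules of the two sides at B3LYP-D3(BJ)/6-31G(d)//B3LYP-D3(BJ)/def2-SVP in the gas phase. In electronic energy in the gas phase, the change from B3LYP-D3(BJ)/def2-SVP to B3LYP-D3(BJ)/6-31G(d)//B3LYP-D3(BJ)/def2-SVP moves the barrier, counted from the separated molecules, by 0.0 kcal/mol, which counts as about the same.

The next level in the series keeps that basis set, and on the same geometries the step shows a 19.5 kcal/mol barrier in electronic energy above the separated molecules at B3LYP/6-31G(d)//B3LYP-D3(BJ)/def2-SVP in the gas phase. Beside that barrier stands a reaction energy of -59.1 kcal/mol in electronic energy between the separate, relaxed molecules of the two sides at B3LYP/6-31G(d)//B3LYP-D3(BJ)/def2-SVP in the gas phase. In electronic energy in the gas phase, the change from B3LYP-D3(BJ)/def2-SVP to B3LYP/6-31G(d)//B3LYP-D3(BJ)/def2-SVP raises the barrier, counted from the separated molecules, by 6.5 kcal/mol.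

Two levels remain, and they share one basis set, a different one from those above. The first of them yields a 17.7 kcal/mol barrier in electronic energy above the separated molecules at M06-2X/6-311+G(d,p)//B3LYP-D3(BJ)/def2-SVP in the gas phase. For the step as a whole it yields a reaction energy of -63.0 kcal/mol in electronic energy between the separate, relaxed molecules of the two sides at M06-2X/6-311+G(d,p)//B3LYP-D3(BJ)/def2-SVP in the gas phase. In electronic energy in the gas phase, the change from B3LYP-D3(BJ)/def2-SVP to M06-2X/6-311+G(d,p)//B3LYP-D3(BJ)/def2-SVP raises the barrier, counted from the separated molecules, by 4.7 kcal/mol.

The last single point yields a 20.1 kcal/mol barrier in electronic energy above the separated molecules at ωB97X-D/6-311+G(d,p)//B3LYP-D3(BJ)/def2-SVP in the gas phase. Its counterpart for the whole step is a reaction energy of -61.1 kcal/mol in electronic energy between the separate, relaxed molecules of the two sides at ωB97X-D/6-311+G(d,p)//B3LYP-D3(BJ)/def2-SVP in the gas phase. In electronic energy in the gas phase, the change from B3LYP-D3(BJ)/def2-SVP to ωB97X-D/6-311+G(d,p)//B3LYP-D3(BJ)/def2-SVP raises the barrier, counted from the separated molecules, by 7.1 kcal/mol. Outside that comparison, ωB97M-V/def2-TZVP, which benchmarks usually find more accurate, gives this step a barrier of 23.4 kcal/mol and a reaction energy of -52.2 kcal/mol on the same geometries.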